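`C[N+:1](C)([O-:6])[CH2:4]/[CH:7]=[CH:5]/c1ccc(C#N)cc1`

Which groups sit on the reacting atoms? N1 carries two methyl groups and the oxygen O6, with a formal positive charge on N1 and a formal negative charge on O6. N1 is also bonded to the methylene carbon C4. C4 is bonded to C7, and C7 is double-bonded to C5. C5 carries a hydrogen and a benzene ring with a cyano group in the para position.

What does the step do to these atoms? As drawn, it reads `C[N+:1](C)([O-:6])[CH2:4]/[CH:7]=[CH:5]/c1ccc(C#N)cc1>>C[N:1](C)[O:6][C@@H:5](c1ccc(C#N)cc1)[CH:7]=[CH2:4]`.

As drawn, from left to right, this step is a [2,3]-Meisenheimer rearrangement of an allylic amine oxide.

The bond C5-O6 forms and C4-N1 breaks. C7-C4 rises to a double bond, and C5-C7 drops to a single bond.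

How high should the climb be? The forecaster reasoned that the oxygen would be a strong nucleophile and that the positive nitrogen would already weaken C4-N1. It expected the aryl ring to help at the transition state by conjugation. It expected the cyano group to make C5 less willing to accept the oxygen, but this premise is probably mistaken, since the group withdraws electrons and makes the double bond as a whole more electrophilic. The forecaster concluded that charge neutralization would assist the bond breaking.

How far down should the step go? The forecaster argued that neutralizing the charges would release energy. It reasoned that a normal carbon-oxygen single bond would be gained. It expected the loss of conjugation between the double bond and the ring to give part of that energy back. The forecaster judged that the release should outweigh this loss.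

Now the calculation. Energies are given in electronic energy at ωB97M-V/def2-TZVP//B3LYP-D3(BJ)/def2-SVP in the gas phase, unless something else is named, and a barrier is counted from the reactant at its lowest located minimum.

For the saddle point, the calculation finds a barrier of 21.9 kcal/mol in electronic energy above the reactant at its lowest located minimum at ωB97M-V/def2-TZVP//B3LYP-D3(BJ)/def2-SVP in the gas phase. The blind forecast of 22.0 kcal/mol for the barrier in electronic energy above the reactant at its lowest located minimum at ωB97M-V/def2-TZVP//B3LYP-D3(BJ)/def2-SVP in the gas phase came out 0.1 kcal/mol too high, which counts as a hit.

What happens to this number as the kind of energy changes? Zero-point energy comes next, with a barrier of 20.2 kcal/mol in electronic energy with zero-point energy above the reactant at its lowest located minimum at ωB97M-V/def2-TZVP//B3LYP-D3(BJ)/def2-SVP in the gas phase.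

The enthalpy of activation is the enthalpy difference between the transition state and the reactant: electronic energy plus zero-point energy, thermal energy of motion and a pressure-volume term. Enthalpy brings a barrier of 20.1 kcal/mol in enthalpy above the reactant at its lowest located minimum at ωB97M-V/def2-TZVP//B3LYP-D3(BJ)/def2-SVP in the gas phase.

Free energy enters with a barrier of 20.3 kcal/mol in free energy (harmonic, 1 atm) above the reactant at its lowest located minimum at ωB97M-V/def2-TZVP//B3LYP-D3(BJ)/def2-SVP in the gas phase. Treating the low modes separately gives a barrier of 20.2 kcal/mol in free energy (low modes after Grimme, 1 atm) above the reactant at its lowest located minimum at ωB97M-V/def2-TZVP//B3LYP-D3(BJ)/def2-SVP in the gas phase.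

The standard state remains. Changing it in the harmonic treatment gives a barrier of 20.3 kcal/mol in free energy (harmonic, 1 M) above the reactant at its lowest located minimum at ωB97M-V/def2-TZVP//B3LYP-D3(BJ)/def2-SVP in the gas phase. The same change in the low-mode treatment gives a barrier of 20.2 kcal/mol in free energy (low modes after Grimme, 1 M) above the reactant at its lowest located minimum at ωB97M-V/def2-TZVP//B3LYP-D3(BJ)/def2-SVP in the gas phase.

Where does the step lead? The step closes with a -11.5 kcal/mol reaction energy in electronic energy between the minima at the two ends of the path at ωB97M-V/def2-TZVP//B3LYP-D3(BJ)/def2-SVP in the gas phase. The geometry method yields a -12.5 kcal/mol reaction energy in electronic energy between the minima at the two ends of the path at B3LYP-D3(BJ)/def2-SVP in the gas phase. The calculation also has a -9.8 kcal/mol reaction energy in electronic energy between the separate, relaxed molecules of the two sides at ωB97M-V/def2-TZVP//B3LYP-D3(BJ)/def2-SVP in the gas phase. The blind forecast of -29.0 kcal/mol for the reaction energy in electronic energy between the separate, relaxed molecules of the two sides at ωB97M-V/def2-TZVP//B3LYP-D3(BJ)/def2-SVP in the gas phase came out 19.2 kcal/mol too low.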